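The ring of reacting atoms at the saddle point has five members, and the reaction as drawn names them: `Cl[C:6]#[N+:8][O-:3].CO/[CH:7]=[CH:5]\C>>CO[C@@H:7]1[O:3][N:8]=[C:6](Cl)[C@@H:5]1C`.

Where do these atoms start? In `[O-:3][N+:8]#[C:6]Cl` a chlorine atom stands on C6, C6 is joined by a triple bond to N8, and N8 carries O3. N8 bears a formal positive charge and O3 a formal negative one. In `C/[CH:5]=[CH:7]\OC` C7 carries the methoxy group and C5 the methyl group, each carbon has one hydrogen, and the two carbons share a double bond. The methoxy and methyl groups stand on the same side of that double bond.

Which ends meet? The chain of three atoms has two ends, C6 and O3, and the double bond has two ends, C5 and C7. In `CO[C@@H:7]1[O:3][N:8]=[C:6](Cl)[C@@H:5]1C` O3 is bonded to C7, the carbon with the methoxy group, and C6 is bonded to C5, the carbon with the methyl group. C6-C5 forms and O3-C7 forms in the same step. The drawn product has a five-membered ring of C6, N8, O3, C7 and C5.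

What becomes of the bonds already present? C5-C7 drops to a single bond. C6-N8 is drawn triple on the left and double on the right, and C6 keeps its chlorine atom. O3-N8 is drawn single on both sides, and the formal charges on N8 and O3 are gone from the product. C7 and C5 each bear four different substituents in the drawn product.

How high is the barrier to this ring closure?

No structure was relaxed in a solvent: each number there rests on single points at the gas-phase geometries and is set against the gas phase; energies are electronic, at B3LYP-D3(BJ)/def2-SVP, the barrier counted from the complex of the two partners; 0.5 kcal/mol or less counts as about the same.

The calculation gives the step a barrier of 7.7 kcal/mol in the gas phase.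

With the conductor-like model, acetonitrile raises the barrier by 0.1 kcal/mol; toluene raises it by 0.1 kcal/mol: both count as about the same as in the gas phase.

With SMD, acetonitrile lowers the barrier by 0.1 kcal/mol; toluene raises it by 0.2 kcal/mol: both count as about the same as in the gas phase.

For each solvent the two continuum models, the conductor-like one and SMD, give barriers within 0.5 kcal/mol of each other.

By charge is meant the IAO charge.

The labelled atoms are C6 with its chlorine atom, N8 and O3 of the chain, and C7 and C5 of the double bond; at them C6-C5 forms, O3-C7 forms, C5-C7 drops to a single bond, and C6-N8 is drawn triple on the left and double on the right.

Signs aside, the labelled atoms bear 0.11 e less charge at the transition state than at the reactant end of the path.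

In every 100 steps computed alike whose labelled atoms bear over 0.10 e less charge, signs aside, at the transition state, acetonitrile in the conductor-like model lowers the barrier in 31, raises it in 33 and leaves it about the same in 36: this step belongs to the 36 with about the same barrier; in SMD acetonitrile leaves this step's barrier about the same.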